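`C[C:5]1=[CH:7][C:3](=O)[C@@H:6]1C1OCCO1`

The reactant is built on a four-membered carbon ring, and each of its four ring atoms carries something different. C3 is the carbonyl carbon. Bonded to it on one side is C6, the saturated ring carbon, which holds one hydrogen and a five-membered dioxolane ring attached through that ring's acetal carbon. On the other side of C3 sits C7, which holds one hydrogen and is double-bonded to C5. C5 carries a methyl group and closes the ring through its single bond to C6. The acetal carbon thus stands right on a reacting atom, and the two oxygens of the dioxolane ring are one carbon removed from C6.

The step as drawn is `C[C:5]1=[CH:7][C:3](=O)[C@@H:6]1C1OCCO1>>C/[C:5]([CH:7]=[C:3]=O)=[CH:6]/C1OCCO1`.

As drawn, from left to right, this step is an electrocyclic ring opening of a cyclobutenone to a vinylketene.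

Comparing the two sides of the arrow, C3-C6 breaks, and that is the one bond lost from the ring. C7-C5 drops to a single bond, C5-C6 rises to a double bond and C3-C7 rises to a double bond, which leaves C3 with double bonds to both C7 and its oxygen. The methyl group stays on C5, the hydrogen and the dioxolane ring stay on C6, and the dioxolane ring itself goes through unchanged. Where the progress of these bonds comes up below, the bond orders are of Wiberg's kind, in the IAO basis and the charges are IAO charges.

From the drawings alone, one would expect all of this to belong to a single event. The forecaster reasoned that no further bond is made or broken, so it concluded that one transition state should carry the whole change, with no intermediate. The forecaster argued that the dioxolane group on C6 would have to turn inward toward the ketene end during the opening, and that this should lift the barrier somewhat above that of an unsubstituted cyclobutenone. It expected the opening of the four-membered ring and the gain of a conjugated vinylketene to keep that barrier from being very high. The forecaster guessed a figure from these two pulls. It reasoned that the energy gained on opening the ring would be balanced by the cost of making a ketene from a ketone. It expected C3-C6 to be stretched a good deal at the transition state and the double bonds to be only partly shifted. The forecaster concluded that the transition state should sit centrally between the two ends.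

Now to the path itself, walked from the reactant end toward the product end. Unless something else is named, an energy here is an electronic energy at B3LYP-D3(BJ)/def2-SVP in the gas phase, and a barrier is counted from the minimum at the reactant end of the path. Keep an eye on the length and the bond order of C3-C6, the bond that has to go. On the climb, 2% into the stretch of the path in which the bonds change, the electronic energy at B3LYP-D3(BJ)/def2-SVP in the gas phase stands at 10.9 kcal/mol above the minimum at the reactant end of the path; C3-C6 is 1.65 Å long (bond order 0.85).

The next thing to find is the top of the climb. Where does the transition state lie on this stretch? The transition state lies at 62% of the stretch of the path in which the bonds change. For the bond that breaks, C3-C6 is half changed at 51% of that stretch. In terms of position, the blind forecast that the transition state would be central does not hold: judged by how far the bond changes have come, the transition state is late.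

How high is that top? The climb comes out as a barrier in electronic energy above the minimum at the reactant end of the path at B3LYP-D3(BJ)/def2-SVP in the gas phase that comes to 29.2 kcal/mol. Beside it stands a barrier in electronic energy above the minimum at the reactant end of the path at ωB97M-V/def2-TZVP//B3LYP-D3(BJ)/def2-SVP in the gas phase that comes to 32.4 kcal/mol. The blind forecast of 33.0 kcal/mol for the barrier in electronic energy above the minimum at the reactant end of the path at B3LYP-D3(BJ)/def2-SVP in the gas phase lies 3.8 kcal/mol over the calculated value.

Beyond the top, the thing to look at is again the distance between C3 and C6. Further on, 77% into the stretch of the path in which the bonds change, the electronic energy at B3LYP-D3(BJ)/def2-SVP in the gas phase stands at 27.1 kcal/mol above the minimum at the reactant end of the path; C3-C6 is 2.34 Å long (bond order 0.21). At 77% of that stretch the path is not yet at its end: the energy there lies 26.6 kcal/mol above the minimum at the product end of the path. The calculation gives a reaction energy in electronic energy between the minima at the two ends of the path at B3LYP-D3(BJ)/def2-SVP in the gas phase that comes to 0.5 kcal/mol.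

How many stages does the path have? The blind forecast that the path would run in one stage holds: the path has a single stage.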